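`CO[C:3](C)=[C:8]=O.Fc1ccc([CH:5]=[O:1])cc1`

Start with what is drawn and trust nothing else yet. C3 carries a methoxy group and a methyl group and is doubly bonded to C8, which is itself doubly bonded to an oxygen. C5 carries a hydrogen and a para-fluorophenyl ring and is doubly bonded to O1. The reaction as drawn is `CO[C:3](C)=[C:8]=O.Fc1ccc([CH:5]=[O:1])cc1>>CO[C@:3]1(C)[C:8](=O)[O:1][C@H:5]1c1ccc(F)cc1`. Two bonds form, C3-C5 and C8-O1, while C3-C8 and C5-O1 each drop to a single bond. The product holds a four-membered ring. The step drawn here, read from left to right, is a [2+2] cycloaddition of a ketene with a carbonyl compound to a beta-lactone.

What has to be known? Two things: how high the barrier stands, and how much energy the whole step gives up. From the structures alone, the forecaster reasoned that the methoxy and methyl groups would raise the nucleophilicity of C3. It reasoned that this would help the C3-C5 bond form. The forecaster argued that the aryl ring would keep C5 reasonably electrophilic. Such a pairing should lower the barrier below that of a bare ketene with a bare aldehyde. The forecaster reasoned that closing a four-membered ring without catalysis would still cost energy. The forecaster expected the step to be downhill, since two pi bonds would be traded for two sigma bonds. It expected the four-membered ring and the lost conjugation between aryl ring and carbonyl to eat into that gain.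

Before a number can mean anything, its terms must be fixed: barriers are counted from the separated molecules; unless something else is named they are given in electronic energy, in the gas phase, at ωB97M-V/def2-TZVP//B3LYP-D3(BJ)/def2-SVP. How high, then, is the saddle point? The calculation arrives at a 14.7 kcal/mol barrier in electronic energy above the separated molecules at ωB97M-V/def2-TZVP//B3LYP-D3(BJ)/def2-SVP in the gas phase. The blind forecast of 26.0 kcal/mol for the barrier in electronic energy above the separated molecules at ωB97M-V/def2-TZVP//B3LYP-D3(BJ)/def2-SVP in the gas phase lies 11.3 kcal/mol over the calculated value.

Where else could the count begin? The two partners also form a complex, which gives a 21.7 kcal/mol barrier in electronic energy above the complex of the two partners at ωB97M-V/def2-TZVP//B3LYP-D3(BJ)/def2-SVP in the gas phase. How far apart do the two zeros lie? Counted from the complex of the two partners the barrier in electronic energy at B3LYP-D3(BJ)/def2-SVP in the gas phase is 9.5 kcal/mol higher than counted from the separated molecules. The depth of the complex is no sharp number here: in a double-zeta basis close partners borrow each other's basis functions, and that lowers both the complex and the transition state by a few kcal/mol against the separated molecules.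

And what comes out when other methods are applied to the same structures? With the saddle point and the minima on both sides kept as optimised at B3LYP-D3(BJ)/def2-SVP, the barrier in electronic energy above the separated molecules in the gas phase comes to 8.4 kcal/mol at B3LYP-D3(BJ)/def2-SVP, 15.0 kcal/mol at M06-2X/6-311+G(d,p), 12.8 kcal/mol at M06-2X/6-31G(d) and 14.7 kcal/mol at ωB97M-V/def2-TZVP. Two of these values can also be read as shifts. Going from B3LYP-D3(BJ)/def2-SVP to M06-2X/6-311+G(d,p)//B3LYP-D3(BJ)/def2-SVP, in electronic energy in the gas phase, raises the barrier, counted from the separated molecules, by 6.6 kcal/mol. Going from B3LYP-D3(BJ)/def2-SVP to M06-2X/6-31G(d)//B3LYP-D3(BJ)/def2-SVP, in electronic energy in the gas phase, raises the barrier, counted from the separated molecules, by 4.4 kcal/mol.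

Where does the step lead? The path ends in a -28.8 kcal/mol reaction energy in electronic energy between the minima at the two ends of the path at B3LYP-D3(BJ)/def2-SVP in the gas phase. The same path carries a -34.0 kcal/mol reaction energy in electronic energy between the minima at the two ends of the path at ωB97M-V/def2-TZVP//B3LYP-D3(BJ)/def2-SVP in the gas phase. The separated molecules give a -40.9 kcal/mol reaction energy in electronic energy between the separate, relaxed molecules of the two sides at ωB97M-V/def2-TZVP//B3LYP-D3(BJ)/def2-SVP in the gas phase. As for the energy of the whole step, the blind forecast of -21.0 kcal/mol for the reaction energy in electronic energy between the separate, relaxed molecules of the two sides at ωB97M-V/def2-TZVP//B3LYP-D3(BJ)/def2-SVP in the gas phase lies 19.9 kcal/mol over the calculated value.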